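What does a reader with nothing but the two drawings think of first? The forecaster thought of a cycloaddition in which a five-membered ring with one oxygen supplies four carbons and a vinyl ketone supplies two. To give the molecules their names: partner A is `Br[c:4]1[cH:2][cH:6][cH:8]o1`, which bears C2, C4, C6 and C8, and partner B is `[CH2:3]=[CH:9]C(=O)C(F)(F)F`, which bears C3 and C9. As drawn, C4 carries the bromine, C8 is the other carbon next to the ring oxygen, C3 is the methylene end of the alkene, and C9 carries the trifluoromethyl ketone. The new bonds are C4-C3 and C8-C9. In the product C2-C6 is the one double bond left in the ring of partner A, and C3-C9 has dropped from a double to a single bond.

How did the reasoning go on from there? The forecaster reasoned that the trifluoromethyl ketone pulls electron density out of the alkene, and that C3 would be the most electrophilic site of partner B. The forecaster judged the bromine to be a mild donor through its lone pair and a withdrawer by induction, and it thought that the bromine also gets in the way at C4. The forecaster therefore expected C8-C9 to be the shorter contact at the saddle point and C4-C3 the longer one. On the height of the climb, the forecaster argued that the ring of partner A should be a reluctant four-carbon unit, since it would give up its cyclic stabilisation. It thought that the strong acceptor on the alkene would compensate considerably. The forecaster concluded that the barrier would be middling and that the transition state would come early, with both new bonds expected to be still long.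

What has to be known to test any of this? To begin with, the geometry of the saddle point, where the reacting atoms form a ring of six atoms in an endo arrangement, with the ketone carbonyl group s-cis to the C3-C9 double bond. At the bromine-bearing end the optimised structure has C4-C3 measuring 1.90 Å at the transition state. The forecast of 2.30 Å for C4-C3 is 0.40 Å longer than the calculated value. For scale, the same bond ends as C4-C3 measuring 1.56 Å at the product end of the path.

And the other end of the ring? There the calculation finds C8-C9 measuring 2.58 Å at the transition state. On that distance, the forecast of 2.13 Å for C8-C9 is 0.45 Å shorter than the calculated value. The finished bond appears as C8-C9 measuring 1.60 Å at the product end of the path.

A distance alone does not say how much bonding there is, and a second yardstick is needed. A word on its definition: by bond order is meant the Wiberg bond order in the IAO basis, by charge the IAO charge, at B3LYP-D3(BJ)/def2-SVP. By that yardstick, C4-C3 has made 57% of its change in bond order at the transition state, whereas C8-C9 has made 21% of its change in bond order. Is the path broken into parts by this unevenness? The path runs in one stage, and along the path C8-C9 lags behind C4-C3.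

Where on the way from reactants to product does the saddle point then stand? The pooled figure comes next: on average the two forming bonds stand at 39% of their change in bond order at the transition state. As to the position, the blind forecast that the transition state would be early holds: the saddle point is early.

What remains is the height of the climb, and a height means nothing until its zero and its method are fixed. The convention is this: barriers are counted from the separated molecules; unless something else is named they are given in electronic energy, in the gas phase, at ωB97M-V/def2-TZVP//B3LYP-D3(BJ)/def2-SVP. The products side gives a reaction energy of -17.4 kcal/mol in electronic energy between the separate, relaxed molecules of the two sides at ωB97M-V/def2-TZVP//B3LYP-D3(BJ)/def2-SVP in the gas phase. For the climb itself the computed result is a barrier in electronic energy above the separated molecules at ωB97M-V/def2-TZVP//B3LYP-D3(BJ)/def2-SVP in the gas phase that comes to 12.9 kcal/mol. Set against this number, the blind forecast of 16.0 kcal/mol for the barrier in electronic energy above the separated molecules at ωB97M-V/def2-TZVP//B3LYP-D3(BJ)/def2-SVP in the gas phase lies 3.1 kcal/mol over the calculated value.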